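Two methylene groups flank a sulfonyl group in the reactant of `CC(C)C[C:3]1=[CH:5][CH2:8][S:1](=O)(=O)[CH2:10][CH:7]=[CH:2]1>>CC(C)C/[C:3]([CH:5]=[CH2:8])=[CH:2]/[CH:7]=[CH2:10].O=[S:1]=O`. As drawn, from left to right, this step is a cheletropic loss of sulfur dioxide from a 2,7-dihydrothiepine 1,1-dioxide to a hexa-1,3,5-triene whose middle double bond is cis along the chain. The ring of the reactant is seven-membered. S1 carries two oxygens and is bonded to C8 and C10, the two methylene carbons. C8 is attached to C5, and C10 is attached to C7; C5 and C7 each bear one hydrogen. The ring holds two double bonds, C3-C5 and C2-C7, and the single bond C3-C2 joins them. C3 carries the isobutyl group and no hydrogen, whereas C2 carries one hydrogen. Two bonds break, C8-S1 and C10-S1, and S1 then bears its two oxygens and no carbon, as sulfur dioxide. C5-C3 drops to a single bond, and C2-C7 drops to a single bond. C8-C5 rises to a double bond, C3-C2 rises to a double bond, and C7-C10 rises to a double bond. C8 and C10 are now the terminal methylene ends of an open chain. The two barriers told here count from the reactant at its lowest located minimum; in this class one molecule passes through the saddle point; all at B3LYP-D3(BJ)/def2-SVP in the gas phase, the geometries and harmonic frequencies too. No vibration is ever at rest; what all of them keep at absolute zero is the zero-point energy, and its change enters the barrier. This step's barrier goes from 20.8 kcal/mol in electronic energy to 17.9 kcal/mol with zero-point energy: by -2.9 kcal/mol. 109 of this class's steps give a median correction of -2.7 kcal/mol; their middle four fifths span -3.0 kcal/mol to -2.5 kcal/mol; the step told here lies inside that range. To estimate a further step of this class, take 2.7 kcal/mol off its electronic barrier and expect to be within 0.3 kcal/mol, as for at least four in five counted steps. 20.8 kcal/mol less 2.7 kcal/mol leaves 18.1 kcal/mol; computed: 17.9 kcal/mol; the gap, 0.2 kcal/mol, lies inside the margin. This step's electronic barrier is better taken from ωB97M-V/def2-TZVP, which on the same geometries gives 37.1 kcal/mol.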